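In `CC(=O)[C:3]#[N+:4][O-:1].CN(C)C(=O)[C:2]#[CH:8]>>CC(=O)[c:3]1[n:4][o:1][cH:8][c:2]1C(=O)N(C)C` you have to make two bonds, C3-C2 and O1-C8. The step drawn here, read from left to right, is a 1,3-dipolar cycloaddition of a nitrile oxide to an alkyne.

Does any bond have to break outright? As drawn, none does. So what are you looking at on the left? Take the nitrile oxide. An acetyl group sits on C3, C3 is joined to N4 by a triple bond, and N4 is joined to O1. N4 carries the formal plus charge and O1 the formal minus charge. C3 and O1 are the two ends of this three-atom unit, and those ends are where the new bonds start.

Now the partner. C2 and C8 are joined by a triple bond. C8 stands at the end of the chain and carries one hydrogen. C2 carries the carbonyl carbon of the dimethylamide group, whose nitrogen holds two methyl groups.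

Which end meets which? Read the labels: C3 pairs with C2, and O1 pairs with C8. C3-N4 and C2-C8 are both triple on the left, and neither is triple on the right. N4 and O1 are still joined to each other in the product.

What is new on the right? A neutral ring of five atoms, running C3, N4, O1, C8, C2, with both formal charges gone. On that ring C3 bears the acetyl group, C2 bears the dimethylamide group, and C8 keeps its hydrogen.

Counted from the separated molecules: electronic energies, gas phase, geometries from B3LYP-D3(BJ)/def2-SVP throughout. The barrier of this step: 13.1 kcal/mol at B3LYP/def2-SVP; 5.3 kcal/mol at B3LYP-D3(BJ)/def2-SVP; the move, -7.8 kcal/mol. Its class, 111 steps computed alike, has a median of -6.8 kcal/mol for that change, with eight of ten from -8.5 kcal/mol to -5.2 kcal/mol: this step lies inside that span. In eight of ten or more of these steps the class's median, added to the barrier at B3LYP/def2-SVP, gave the barrier at B3LYP-D3(BJ)/def2-SVP to within 1.7 kcal/mol: on a next step of the class computed alike allow for that much. For this step the sum is 6.3 kcal/mol and the barrier at B3LYP-D3(BJ)/def2-SVP 5.3 kcal/mol: 1.0 kcal/mol apart, within the allowance; taken as it is, the barrier at B3LYP/def2-SVP misses that at B3LYP-D3(BJ)/def2-SVP by 7.8 kcal/mol; this step is itself among the 111 steps counted.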